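`C[C:6](=[CH2:2])[CH-:7][N+:9](c1ccc([N+](=O)[O-])cc1)=[CH2:4]`

The bond to be made is C4-C2, in `C[C:6](=[CH2:2])[CH-:7][N+:9](c1ccc([N+](=O)[O-])cc1)=[CH2:4]>>C[C:6]1=[CH:7][N:9](c2ccc([N+](=O)[O-])cc2)[CH2:4][CH2:2]1`. Nothing is drawn as breaking. N9-C4 drops to a single bond, C6-C2 drops to a single bond, and C7-C6 rises to a double bond. C4 is the methylene carbon bonded to the positively charged nitrogen N9. C2 is the terminal methylene carbon bonded to C6, and C7, with the formal negative charge, links C6 to N9. The drawn product carries a five-membered ring, with the nitrophenyl group still on its nitrogen.

The step drawn here, read from left to right, is a 1,5-electrocyclisation of a C-vinyl azomethine ylide.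

How high is the barrier of this step? The level is ωB97M-V/def2-TZVP//B3LYP-D3(BJ)/def2-SVP in the gas phase and the energies are given in electronic energy, unless something else is named; a barrier is counted from the reactant at its lowest located minimum. On that convention the step needs a 7.7 kcal/mol barrier in electronic energy above the reactant at its lowest located minimum at ωB97M-V/def2-TZVP//B3LYP-D3(BJ)/def2-SVP in the gas phase.

From where can that climb be counted? The reactant is one molecule, so there is no separated pair to count from. Its path has a minimum at the reactant end, and that minimum is a starting point of its own. Here the calculation has a 7.7 kcal/mol barrier in electronic energy above the minimum at the reactant end of the path at ωB97M-V/def2-TZVP//B3LYP-D3(BJ)/def2-SVP in the gas phase.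

What do other levels make of the same geometries? The barrier in electronic energy above the reactant at its lowest located minimum in the gas phase, always with the saddle point and the minima on both sides as optimised at B3LYP-D3(BJ)/def2-SVP, comes to 7.2 kcal/mol at B3LYP-D3(BJ)/def2-SVP, 6.4 kcal/mol at PBE0-D3(BJ)/def2-SVP, 8.2 kcal/mol at ωB97X-D/6-311+G(d,p), 8.6 kcal/mol at ωB97X-D/def2-TZVP and 7.7 kcal/mol at ωB97M-V/def2-TZVP.

How far do these values stand from the level that produced the geometries? Two of the levels can be set against it here. For the first, in electronic energy in the gas phase, the change from B3LYP-D3(BJ)/def2-SVP to PBE0-D3(BJ)/def2-SVP//B3LYP-D3(BJ)/def2-SVP moves the barrier, counted from the reactant at its lowest located minimum, by 0.8 kcal/mol, which counts as about the same. For the second, in electronic energy in the gas phase, the change from B3LYP-D3(BJ)/def2-SVP to ωB97X-D/def2-TZVP//B3LYP-D3(BJ)/def2-SVP raises the barrier, counted from the reactant at its lowest located minimum, by 1.4 kcal/mol.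

What does a continuum around the molecule do to the barrier? Two solvents enter, each under two models. For the polar-named pair of treatments of the first solvent, the two results stand side by side: going from the gas phase to a conductor-like polarizable continuum model of acetonitrile at B3LYP-D3(BJ)/def2-SVP, in electronic energy, moves the barrier, counted from the reactant at its lowest located minimum, by 0.1 kcal/mol, which counts as about the same; and going from the gas phase to the SMD (solvation model based on density) continuum model of acetonitrile at B3LYP-D3(BJ)/def2-SVP, in electronic energy, moves the barrier, counted from the reactant at its lowest located minimum, by 0.5 kcal/mol, which counts as about the same. The second solvent receives the same two treatments. Going from the gas phase to a conductor-like polarizable continuum model of toluene at B3LYP-D3(BJ)/def2-SVP, in electronic energy, moves the barrier, counted from the reactant at its lowest located minimum, by 0.1 kcal/mol, which counts as about the same; and going from the gas phase to the SMD (solvation model based on density) continuum model of toluene at B3LYP-D3(BJ)/def2-SVP, in electronic energy, moves the barrier, counted from the reactant at its lowest located minimum, by 0.4 kcal/mol, which counts as about the same.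

Where does the step lead? It ends at `C[C:6]1=[CH:7][N:9](c2ccc([N+](=O)[O-])cc2)[CH2:4][CH2:2]1`, with C4-C2 in place and the ring closed.

The step has a -50.9 kcal/mol reaction energy in electronic energy between the minima at the two ends of the path at B3LYP-D3(BJ)/def2-SVP in the gas phase.

It also has a -54.0 kcal/mol reaction energy in electronic energy between the minima at the two ends of the path at ωB97M-V/def2-TZVP//B3LYP-D3(BJ)/def2-SVP in the gas phase.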